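Look at the left side of this reaction, where you stand at the reactant end of the path and every bond is still as drawn: `N#Cc1cccc(-c2ccc[n:1][c:9]2[N:8]=[N+:3]=[N-:5])c1>>N#Cc1cccc(-c2ccc[n:1]3[c:9]2[n:8][n:3][n:5]3)c1`. As drawn, from left to right, this step is an azide-tetrazole ring closure.

What do you have on the left? Take the ring that carries the azide group: a six-membered ring with one ring nitrogen. That nitrogen is N1, and C9 stands next to it. C9 carries a chain of three nitrogens, N8 on the carbon, then N3, then N5 at the free end. Formal charges sit on the chain, plus on N3 and minus on N5. The other ring neighbour of C9 carries a benzene ring with a cyano group, and you will find none of the changing bonds there.

Now read the right side. The free end of the chain is bonded to the ring nitrogen, so a second ring stands there. This new ring has five members, four nitrogens and one carbon, and it shares an edge with the six-membered ring. The formal charges of the left side are gone.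

One convention for the bonds: the bond orders are of Wiberg's kind, in the IAO basis and the charges are IAO charges. In those terms, you follow three bonds. N1-N5 is the new bond, the one that closes the ring. C9-N8 and N3-N5 are present on both sides and change in bond order only.

One convention for the energies as well: the level is B3LYP-D3(BJ)/def2-SVP in the gas phase and the energies are given in electronic energy, unless something else is named; a barrier is counted from the minimum at the reactant end of the path. From here on, keep your eye on N1 and N5.

Where does the transition state lie? The transition state comes at 45% of the stretch of the path in which the bonds change. Judged by how far the bond changes have come, the transition state is early. Look at N1-N5 at that point: at 45% of the stretch of the path in which the bonds change the electronic energy at B3LYP-D3(BJ)/def2-SVP in the gas phase is 19.4 kcal/mol above the minimum at the reactant end of the path, with N1-N5 at 2.01 Å (bond order 0.42).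

How high is the climb? The climb comes out as a barrier of 19.4 kcal/mol in electronic energy above the minimum at the reactant end of the path at B3LYP-D3(BJ)/def2-SVP in the gas phase. Beside it stands a barrier of 19.5 kcal/mol in electronic energy above the minimum at the reactant end of the path at ωB97M-V/def2-TZVP//B3LYP-D3(BJ)/def2-SVP in the gas phase.

In how many stages do the bonds change? Along the path the bonds change in one stage.

And where does the new bond reach the midpoint of its change? N1-N5 is half changed at 60% of the stretch of the path in which the bonds change.

Go on along N1-N5: at 74% of the stretch of the path in which the bonds change the electronic energy at B3LYP-D3(BJ)/def2-SVP in the gas phase is 14.6 kcal/mol above the minimum at the reactant end of the path, with N1-N5 at 1.70 Å (bond order 0.79).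

The point at 74% of that stretch is not the path's end: its energy stands 15.6 kcal/mol above the minimum at the product end of the path. The calculation finds a reaction energy in electronic energy between the minima at the two ends of the path at B3LYP-D3(BJ)/def2-SVP in the gas phase that comes to -1.0 kcal/mol.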